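`N#CC[C:9]#[N+:1][S-:6].CO[C@H](C)[CH:7]=[O:3]`

Reacting atoms first. C9, the carbon end of the nitrile sulfide, carries a methylene group that leads on to a cyano group; C7, the aldehyde carbon, carries one hydrogen and a neighbouring stereocentre with a methoxy group and a methyl group on it. Drawn out: `N#CC[C:9]#[N+:1][S-:6].CO[C@H](C)[CH:7]=[O:3]>>CO[C@H](C)[C@H:7]1[C:9](CC#N)=[N:1][S:6][O:3]1`. As drawn, from left to right, this step is a 1,3-dipolar cycloaddition of a nitrile sulfide to a carbonyl group. This way round is one of two ways in which these two partners could add; calculation alone does not settle which way such partners take in an experiment. In the nitrile sulfide, C9 is triple-bonded to N1; N1 has the formal plus charge and S6, the terminal atom, the formal minus charge. In the aldehyde, C7 is double-bonded to O3. Two bonds form: C9-C7 joins the two carbons, and S6-O3 joins the sulfur to the carbonyl oxygen. C7-O3 drops to a single bond, and C9-N1 is drawn double in the product. New in the product is a neutral five-membered ring, C7, C9, N1, S6, O3. C7 is now a ring stereocentre bearing its hydrogen and the methoxy-substituted carbon, and C9 bears the cyano-ended methylene group as its ring substituent. On geometries from B3LYP-D3(BJ)/def2-SVP throughout: electronic energies in the gas phase, with barriers from the separated molecules. From B3LYP/def2-SVP to B3LYP-D3(BJ)/def2-SVP this step's barrier goes from 13.8 kcal/mol to 3.8 kcal/mol: by -10.0 kcal/mol. The moves of 52 steps computed alike in its class have the median -7.7 kcal/mol; eight of ten are found in the span from -9.1 kcal/mol to -6.0 kcal/mol: this step lies under the lower end of that span. The B3LYP-D3(BJ)/def2-SVP barrier of a next step computed alike is estimated from its B3LYP/def2-SVP barrier by adding the class's median, and 1.7 kcal/mol is the allowance: eight of ten or more of the counted steps lay inside. With no median added, this step's two barriers, 13.8 kcal/mol and 3.8 kcal/mol, are 10.0 kcal/mol apart; after the median is added the sum, 6.1 kcal/mol, stands 2.3 kcal/mol away, outside the allowance. This step does not belong to the 52 steps counted.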